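Two methylene groups flank the carbonyl group on the left of `CC(C)C[C:7]1=[CH:4][CH2:1][C:3](=[O:9])[CH2:8]1>>CC(C)C[C:7]([CH:4]=[CH2:1])=[CH2:8].[C-:3]#[O+:9]`. The step drawn here, read from left to right, is a cheletropic loss of carbon monoxide from a cyclic ketone to a diene. The ketone `CC(C)C[C:7]1=[CH:4][CH2:1][C:3](=[O:9])[CH2:8]1` is a five-membered carbocycle with one double bond in the ring, and an isobutyl group stands on one of the two alkene carbons. In the labels, C3 carries the carbonyl oxygen O9, and its ring neighbours are the methylene carbons C1 and C8. C1 is attached to C4, an alkene carbon that carries one hydrogen; C8 is attached to C7, the alkene carbon that carries the isobutyl group. The two sides of C3 differ as drawn: the substituted alkene carbon lies beyond C8, and the unsubstituted one beyond C1. One molecule on the left gives two on the right. No bond appears between atoms that are unbonded in the ketone. C1-C3 breaks, and C8-C3 breaks. The four carbons left behind make up the diene `[CH2:1]=[CH:4][C:7](=[CH2:8])CC(C)C`, whose chain runs C1, C4, C7, C8. Within that chain, C1-C4 rises to a double bond, C7-C8 rises to a double bond, and C4-C7 drops to a single bond. C3 and O9 leave as carbon monoxide, `[C-:3]#[O+:9]`, drawn with a triple bond between them, a formal negative charge on C3 and a formal positive charge on O9. A single level serves throughout, B3LYP-D3(BJ)/def2-SVP in the gas phase, for geometries and harmonic frequencies too; a reaction energy here is the product side's energy less the reactant side's, taken between the separate, relaxed molecules of the two sides; the class is one in which one molecule becomes two. This step's reaction energy is 30.3 kcal/mol in electronic energy and 26.5 kcal/mol with zero-point energy: a correction of -3.8 kcal/mol. Every vibration keeps some energy even at absolute zero, its zero-point energy; one molecule ends as two, so some vibrations have turned into free motion, and the product side holds less zero-point energy. Over all 8,144 computed steps in which one molecule becomes two, whatever their class, none larger than 24 non-hydrogen atoms, around a median of -3.8 kcal/mol, four in five of the corrections lie from -5.0 kcal/mol to -2.4 kcal/mol; where no class is known, take 3.8 kcal/mol off the electronic reaction energy and keep a margin of 1.4 kcal/mol. The 454 steps counted for this class have their median correction at -4.1 kcal/mol, and four in five of the corrections lie between -4.3 kcal/mol and -3.8 kcal/mol; this step lies at the upper end of that range. For a further step of the class: take 4.1 kcal/mol off its electronic reaction energy to obtain the one with zero-point energy; margin 0.3 kcal/mol, that range's farthest reach from its median; the two margins come from how far the corrections scatter; the error of the level itself is in neither. For this step the coarser estimate, 26.5 kcal/mol, meets the computed value to the tenth. With the class known, 30.3 kcal/mol less 4.1 kcal/mol comes to 26.2 kcal/mol, which leaves 0.3 kcal/mol to the computed 26.5 kcal/mol, inside the class's margin of 0.3 kcal/mol; of the two the rule by the count of molecules lands nearer. B3LYP-D3(BJ)/def2-SVP puts this step's electronic reaction energy too high: on the same geometries ωB97M-V/def2-TZVP gives +25.7 kcal/mol.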